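`CC(C)(c1ncco1)[C:3]#[CH:5].C[S:9][OH:7]`

One group is changed: the quaternary carbon bonded to C3 carries an oxazol-2-yl ring in `C#CC(C)(C)c1ncco1` and an ethyl group in `C#CC(C)(C)CC`. Everything else stays the same, including the partner `CSO`. In the oxazol-2-yl member the step is drawn as `CC(C)(c1ncco1)[C:3]#[CH:5].C[S:9][OH:7]>>CC(C)(c1ncco1)[C:3](=[CH2:5])[S@:9](C)=[O:7]`. The ethyl member is drawn the same way, with the same labels. Two bonds form, C3-S9 and C5-H7, and O7-H7 breaks, all in the same step. The changed group stands on neither C3 nor C5; its carrier, the quaternary carbon, is the neighbour of the reacting atom C3.

What has to be known? Does a group in that position touch the barrier, and by how much? Does it alter the way the bonds change? Where does the step end?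

Any energy needs a stated setting. The setting, unless another is named: electronic energy, ωB97M-V/def2-TZVP//B3LYP-D3(BJ)/def2-SVP, the gas phase; a barrier is measured from the separated molecules. For the barrier itself, going from the ethyl member to the oxazol-2-yl member lowers the barrier in electronic energy above the separated molecules at ωB97M-V/def2-TZVP//B3LYP-D3(BJ)/def2-SVP in the gas phase by 2.6 kcal/mol, from 13.0 kcal/mol to 10.4 kcal/mol.

A barrier says nothing about the bonds. Each transition state has to be inspected on its own terms. Bond orders are Wiberg bond orders in the IAO basis, at B3LYP-D3(BJ)/def2-SVP. How far has C3-S9, the new bond on the carbon next to the change, come in each member? And how far have C5-H7 and O7-H7, the two bonds to the moving hydrogen? The two members are about the same in the mean share of their change in bond order that the three forming and breaking bonds have made, the share of its change in bond order that C5-H7 has made, the share of its change in bond order that C3-S9 has made and the share of its change in bond order that O7-H7 has made, all at the transition state.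

Which of the two bonds to H7 has moved further within each member? For the hydrogen in transit, O7-H7 and C5-H7 are about equally far along at the transition state of the oxazol-2-yl member. At the transition state of the ethyl member, O7-H7 and C5-H7 are about equally far along.

How evenly do the bonds change overall? The calculation sets a synchronicity of 0.91 at the transition state of the oxazol-2-yl member beside a synchronicity of 0.96 at the transition state of the ethyl member.

Where does the step end? The reaction energy in electronic energy between the separate, relaxed molecules of the two sides at ωB97M-V/def2-TZVP//B3LYP-D3(BJ)/def2-SVP in the gas phase for the oxazol-2-yl member, -31.5 kcal/mol, is lower than that for the ethyl member, -28.4 kcal/mol.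

One check remains: how do the two barriers stand at the level used for the geometries? The barrier in electronic energy above the separated molecules at B3LYP-D3(BJ)/def2-SVP in the gas phase for the oxazol-2-yl member, 4.2 kcal/mol, is lower than that for the ethyl member, 6.5 kcal/mol.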